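`COCO[C:4](=[O:6])[N:2](C)[SiH3:7]`

Start at N2 on the left-hand structure: it carries a methyl group and a silyl group, and it is bonded to C4. C4 has a double bond to O6 and a single bond to the oxygen of a methoxymethoxy group. Now you can see the whole step as drawn: `COCO[C:4](=[O:6])[N:2](C)[SiH3:7]>>COCO/[C:4]([O:6][SiH3:7])=[N:2]\C`.

What has to change? Si7-O6 forms, Si7-N2 breaks, N2-C4 rises to a double bond and C4-O6 drops to a single bond. As drawn, from left to right, this step is a 1,3-shift of a silyl group from nitrogen to oxygen.

What might you expect from these structures alone? The forecaster pictured Si7 bridging N2 and O6 in a single motion. It reasoned that silicon would take a fifth ligand readily. It thought that O6 would carry negative charge from the nitrogen lone pair and would be a good nucleophile toward silicon. It expected a cost from the compressed angles at silicon and C4 and from the partial loss of the carbamate's delocalisation.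

And the end point? The forecaster reasoned that the new silicon-oxygen bond would be stronger than the lost silicon-nitrogen bond. It expected that gain to outweigh the delocalisation lost from the carbamate, and it expected the product to lie below the reactant.

Fix the count before you take any number: barriers are counted from the minimum at the reactant end of the path; unless something else is named they are given in electronic energy, in the gas phase, at ωB97M-V/def2-TZVP//B3LYP-D3(BJ)/def2-SVP.

How high is the saddle point? The calculation finds a 17.4 kcal/mol barrier in electronic energy above the minimum at the reactant end of the path at ωB97M-V/def2-TZVP//B3LYP-D3(BJ)/def2-SVP in the gas phase. Concerning that climb, the blind forecast of 20.0 kcal/mol for the barrier in electronic energy above the minimum at the reactant end of the path at ωB97M-V/def2-TZVP//B3LYP-D3(BJ)/def2-SVP in the gas phase lies 2.6 kcal/mol over the calculated value.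

Now keep those geometries and change only the level. On the geometries optimised at B3LYP-D3(BJ)/def2-SVP, the saddle point's and those of the minima on both sides, the barrier in electronic energy above the minimum at the reactant end of the path in the gas phase comes to 19.6 kcal/mol at B3LYP-D3(BJ)/def2-SVP, 17.7 kcal/mol at B3LYP/6-31G(d), 18.5 kcal/mol at B3LYP-D3(BJ)/6-31G(d), 18.5 kcal/mol at M06-2X/6-31G(d) and 17.4 kcal/mol at ωB97M-V/def2-TZVP.

Take the shifts one at a time. Going from B3LYP-D3(BJ)/def2-SVP to B3LYP/6-31G(d)//B3LYP-D3(BJ)/def2-SVP, in electronic energy in the gas phase, lowers the barrier, counted from the minimum at the reactant end of the path, by 1.9 kcal/mol. Next, going from B3LYP-D3(BJ)/def2-SVP to B3LYP-D3(BJ)/6-31G(d)//B3LYP-D3(BJ)/def2-SVP, in electronic energy in the gas phase, lowers the barrier, counted from the minimum at the reactant end of the path, by 1.1 kcal/mol. And then, going from B3LYP-D3(BJ)/def2-SVP to M06-2X/6-31G(d)//B3LYP-D3(BJ)/def2-SVP, in electronic energy in the gas phase, lowers the barrier, counted from the minimum at the reactant end of the path, by 1.1 kcal/mol.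

Last, put a continuum around the molecule. Going from the gas phase to a conductor-like polarizable continuum model of acetonitrile at B3LYP-D3(BJ)/def2-SVP, in electronic energy, moves the barrier, counted from the minimum at the reactant end of the path, by 0.2 kcal/mol, which counts as about the same. With the second acetonitrile model, going from the gas phase to the SMD (solvation model based on density) continuum model of acetonitrile at B3LYP-D3(BJ)/def2-SVP, in electronic energy, moves the barrier, counted from the minimum at the reactant end of the path, by 0.3 kcal/mol, which counts as about the same. Turn to toluene, and going from the gas phase to a conductor-like polarizable continuum model of toluene at B3LYP-D3(BJ)/def2-SVP, in electronic energy, moves the barrier, counted from the minimum at the reactant end of the path, by 0.1 kcal/mol, which counts as about the same. The second toluene model completes the set: going from the gas phase to the SMD (solvation model based on density) continuum model of toluene at B3LYP-D3(BJ)/def2-SVP, in electronic energy, moves the barrier, counted from the minimum at the reactant end of the path, by 0.0 kcal/mol, which counts as about the same.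

Where does the step lead? The step has a reaction energy in electronic energy between the minima at the two ends of the path at ωB97M-V/def2-TZVP//B3LYP-D3(BJ)/def2-SVP in the gas phase that comes to 11.8 kcal/mol. The calculation adds a reaction energy in electronic energy between the minima at the two ends of the path at B3LYP-D3(BJ)/def2-SVP in the gas phase that comes to 13.2 kcal/mol. The blind forecast of -4.0 kcal/mol for the reaction energy in electronic energy between the minima at the two ends of the path at ωB97M-V/def2-TZVP//B3LYP-D3(BJ)/def2-SVP in the gas phase lies 15.8 kcal/mol under the calculated value.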